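How close can a reader get to the barrier and the transition state of this step from the drawn structures alone?

Start with what the forecaster could see, and what it could not. It had the structures, the bonds that change, the level, the medium and the question. It had no number from the calculation. The step as drawn is `C[CH2:4][C:3](=O)CN.[CH2:7]=[CH2:9]>>C[CH2:4][CH2:7][CH2:9][C:3](=O)CN`. Partner A is `C[CH2:4][C:3](=O)CN`, which bears C3 and C4, and partner B is `[CH2:7]=[CH2:9]`, which bears C7 and C9. Read the labels with care: C3 is the carbonyl carbon of partner A, C4 is the methylene carbon of its ethyl group, and the aminomethyl group sits on the other side of C3. In the product, C7 and C9 stand between C4 and C3, so the chain has grown by two carbons. C4-C3 breaks, C7-C4 forms, C9-C3 forms, and C9-C7 drops to a single bond. The reacting atoms C3, C4, C7 and C9 make up a ring of four atoms at the transition state.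

From there the forecaster reasoned toward a barrier. The forecaster judged a four-centre shift of this kind to be thermally disfavoured, because the orbital phases could not all match in such a ring. The barrier should then stand above that of any ordinary polar or pericyclic step. The forecaster thought the carbonyl group on C3 would soften this somewhat, since an acyl-alkyl bond should be weaker than an alkyl-alkyl bond. It reasoned, mistakenly, that the oxygen pi system next to C3 would also stabilise any radical or anionic character developing there; in an acyl radical or anion, that character lies in an in-plane orbital at right angles to the pi system. Partner B would offer no polarisation to help. The forecaster concluded that the barrier would lie in the range of forbidden four-centre insertions into weak carbon-carbon bonds.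

The forecaster expected C4-C3 to be stretched substantially but still unbroken at the transition state. C7-C4 should be slightly longer than C4-C3, since the bond to C3 was expected to form a little ahead of the bond to C4. The forecaster concluded that bond making and bond breaking would both be roughly half complete, which would put the transition state centrally between reactant and product.

Now for the height of the climb. The level is ωB97M-V/def2-TZVP//B3LYP-D3(BJ)/def2-SVP in the gas phase and the energies are given in electronic energy, unless something else is named; a barrier is counted from the separated molecules. With the saddle point and the minima on both sides kept as optimised at B3LYP-D3(BJ)/def2-SVP, the barrier in electronic energy above the separated molecules in the gas phase comes to 67.9 kcal/mol at B3LYP-D3(BJ)/def2-SVP, 72.2 kcal/mol at M06-2X/def2-TZVP and 73.3 kcal/mol at ωB97M-V/def2-TZVP. The blind forecast of 75.0 kcal/mol for the barrier in electronic energy above the separated molecules at ωB97M-V/def2-TZVP//B3LYP-D3(BJ)/def2-SVP in the gas phase came out 1.7 kcal/mol too high, which counts as a hit.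

Next comes the cost of deforming each partner at the saddle point. The electronic distortion energy of partner B at B3LYP-D3(BJ)/def2-SVP in the gas phase, 11.2 kcal/mol, is smaller than that of partner A, 56.9 kcal/mol. Against this distortion stands an electronic interaction energy of -0.3 kcal/mol between the two distorted partners at the transition state at B3LYP-D3(BJ)/def2-SVP in the gas phase.

The saddle point itself has a single imaginary frequency of 845i cm-1, and the path has a single stage. Take the bond that must break. The starting molecule has C4-C3 measuring 1.52 Å at the reactant end of the path, and the saddle point has C4-C3 measuring 1.89 Å at the transition state. The forecast of 2.15 Å for C4-C3 came out 0.26 Å too long.

Now one of the two new bonds. The path ends with C7-C4 measuring 1.53 Å at the product end of the path, and the saddle point has C7-C4 measuring 2.29 Å at the transition state. The forecast of 2.20 Å for C7-C4 came out 0.09 Å too short, which counts as a hit. The remaining new bond shows C9-C3 measuring 1.70 Å and C9-C3 measuring 1.52 Å at the product end of the path.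

The last question concerns the electrons. The charges are IAO charges and the bond orders are of Wiberg's kind, in the IAO basis, at B3LYP-D3(BJ)/def2-SVP. On charge, partner A has taken up 0.18 e of charge at the transition state, and partner B has given up 0.18 e of charge at the transition state. The atom C7 carries -0.28 e on C7 at the reactant end of the path and -0.13 e on C7 at the transition state. Turning to the bonds, C9-C3 has covered 68% of the way to its product bond order, and C7-C4 has covered 26% of the way to its product bond order. C4-C3 has covered 43% of the way to its product bond order, and on average the three forming and breaking bonds stand at 46% of their change in bond order. The blind forecast that the transition state would be central holds: the transition state is central.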